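Bonds to make and break in `C[N:2]=[N+:3]=[N-:5].CC(=O)OCC[C:6]#[CH:1]>>CC(=O)OCC[c:6]1[n:2](C)[n:3][n:5][cH:1]1`: two form, N2-C6 and N5-C1, joining the two ends of the azide chain to the two carbons of the triple bond, and nothing breaks outright. The azide partner is methyl azide, a straight chain of three nitrogens. N2 carries the methyl group and no formal charge, N3 in the middle carries the positive charge, and N5 at the open end carries the negative charge and has no substituent. The other partner is an acetate ester with a terminal triple bond. C1 is the end carbon of that triple bond and carries a hydrogen. C6 is the inner carbon and carries a chain of two methylene groups, which ends at the ester oxygen. The product has one new ring, five-membered, made of three nitrogens and two carbons. The triple bond is gone, and C6 and C1 are ring neighbours. N2 and C6, also neighbours, bear the methyl group and the ester chain, C1 bears its hydrogen, and N3 and N5 bear no substituent and no formal charge.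

52 reactions that we have computed ourselves make up a card (the numbers of one class's reactions, counted together) of this reaction's class: each is, as drawn, a 1,3-dipolar cycloaddition of an azide to an alkyne; without exception they pair an azide with a terminal alkyne; of each the card counts the path that bonds the substituted carbon of the alkyne to the substituted nitrogen of the azide. The card's members are told apart by the group on the azide's nitrogen and the group on the methylene carbon beside a terminal triple bond; no other drawn feature differs among them. The level is ωB97M-V/def2-TZVP//B3LYP-D3(BJ)/def2-SVP in the gas phase, the energies are electronic, and a barrier counts from the separated molecules. Eight of ten barriers of the card lie between 16.4 kcal/mol and 19.3 kcal/mol; the median is 18.0 kcal/mol. Estimating each member by the median of all the others gives a mean absolute error of 1.1 kcal/mol, and 88% of the members come out within two kcal/mol. Without this reaction in the count the card's median, its estimate, is 18.0 kcal/mol. The barrier that the calculation finds for this reaction is 17.6 kcal/mol. Among the card's barriers this one lies inside the span that holds eight of ten. The estimate came out 0.4 kcal/mol too high, a miss smaller than the card's mean error of 1.1 kcal/mol. At the saddle point, N2-C6: between 2.20 Å and 2.25 Å in eight of ten of the card's reactions, 2.23 Å by the card's estimate, 2.23 Å in the calculation; N5-C1: between 2.10 Å and 2.16 Å in eight of ten of the card's reactions, 2.12 Å by the card's estimate, 2.13 Å in the calculation. N2-C6 is the longer of the two forming bonds in the card's estimate and in the calculation alike.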